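`c1cc(c[c:7]([NH:4][C:1](=[O:6])/[CH:2]=[CH:5]/c2cncnc2)c1C)C(Nc1ccc(c(c1)C(F)(F)F)C)=O`

On C1 I find O6 and the alkene carbon C2, and on N4 I find H4 and the ring carbon C7. Here is the whole molecule: `c1cc(c[c:7]([NH:4][C:1](=[O:6])/[CH:2]=[CH:5]/c2cncnc2)c1C)C(Nc1ccc(c(c1)C(F)(F)F)C)=O`. C7 sits in a benzene ring, and a methyl group occupies the ring position beside it. That ring also carries a second amide, which leads to another benzene ring bearing a methyl group and a trifluoromethyl group. From C1, the alkene C2-C5 runs out to a pyrimidine ring. What happens here is a rotation around the bond from carbon to nitrogen of an N-aryl amide. I turn C1-N4 in my head and follow O6. Behind the energies and structures stands OrbMol v2, a neural network potential. Which group on N4 keeps O6 company at each end? Where do the groups on N4 go in between? Does N4 stay in one plane, or does it fold? Does C1-N4 stretch at the top? Does the alkene arm on C1 take part? How tall is the climb, and how do the ends compare?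

I take the ends first. The side of O6 is held by C7 at the outset and by H4 at the finish. The torsion O6-C1-N4-H4 is about 170° at the outset, 57° at the top and about 0° at the finish. The torsion angle O6-C1-N4-C7 is about 5° at the outset, -61° at the top and about 180° at the finish. At the top both groups on N4 lean toward O6, one on each face of the carbonyl plane. Now I look at the fold. The angle sum at N4 goes from 359° at the outset to about 325° at the top and to 360° at the finish. At the top C1-N4 reads 1.46 Å; it is 1.37 Å at the outset and 1.37 Å at the finish. I check the alkene arm last. C1-C2 passes from 1.49 Å through 1.48 Å at the top to 1.49 Å. The tilt about C1-C2, counted from flat, goes from about 5° at the outset to about 0° at the top and to about 0° at the finish. OrbMol v2 approximates ωB97M-V with def2-TZVPD. I turn to the energies. Barriers start from the first minimum, as gas-phase electronic energy. The path from the outset takes a climb of 15.3 kcal/mol to the saddle point. One starting conformer stands behind the barrier. I compare the ends: the end minus the start comes to 0.7 kcal/mol, and the two count as level. Just one of the two paths over the top was calculated.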